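`CCC[C:8]1=[C:1](C#N)[C:2](=[O:4])[C:7](=[O:6])[O:10]1>>CCC[C:8]([C:1](C#N)=[C:2]=[O:4])=[O:10].[C-:7]#[O+:6]`

`Cc1ccc([C:8]2=[C:1](C#N)[C:2](=[O:4])[C:7](=[O:6])[O:10]2)cc1>>Cc1ccc([C:8]([C:1](C#N)=[C:2]=[O:4])=[O:10])cc1.[C-:7]#[O+:6]`

Each of the two reactions drawn here, read from left to right, is a loss of carbon monoxide from a furan-2,3-dione to an alpha-oxoketene.

The propyl member and the 4-methylphenyl member share one five-membered ring, and on the bench drawing its atoms carry the same labels in both. Walk round that ring from the ring oxygen: O10 is bonded to C7, C7 to C2, C2 to C1, C1 to C8, and C8 to O10. C7 carries the carbonyl oxygen O6, and C2 carries the carbonyl oxygen O4. C1 and C8 share the ring's carbon-carbon double bond, and C1 also bears the cyano group.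

In both reactions two ring bonds, O10-C7 and C7-C2, break. No bond forms between atoms that were apart. C7 leaves with O6 as carbon monoxide, and C7-O6 rises to a triple bond. In the open chain, O10-C8 rises to a double bond, C1-C8 drops to a single bond, and C2-C1 rises to a double bond. C1, C2 and O4 now make up the ketene unit, and C8 with O10 is a ketone carbonyl attached to C1.

The one changed group sits on C8: a propyl chain in the propyl member, a 4-methylphenyl ring in the 4-methylphenyl member. Its carrier, C8, is a reacting atom, and it stands next to O10, one end of a breaking bond. The bond from this group to C8 is drawn alike on both sides of each reaction.

Every barrier below is an electronic energy at B3LYP-D3(BJ)/def2-SVP; a gap is called only where it is larger than 1.0 kcal/mol; the zero of both barriers is the reactant at its lowest located minimum; the geometries come from the gas phase for both media.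

In the gas phase one finds a barrier of 28.5 kcal/mol for the propyl member and of 33.4 kcal/mol for the 4-methylphenyl member: the two lie 4.9 kcal/mol apart, and the propyl member has the lower barrier.

For the propyl member the barrier in a conductor-like polarizable continuum model of toluene is 30.4 kcal/mol, for the 4-methylphenyl member it is 35.0 kcal/mol; between the two lies a gap of 4.6 kcal/mol, the propyl member being the lower.

Set against the gas phase, the conductor-like model of toluene moves the propyl member's barrier by +1.9 kcal/mol and the 4-methylphenyl member's by +1.6 kcal/mol; the 4-methylphenyl member's barrier less the propyl member's makes a gap of +4.9 kcal/mol before the change and of +4.6 kcal/mol after, a move of 0.3 kcal/mol.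

With 365 pairs of 258 reactions of this class counted, a single barrier moves by a median of 1.6 kcal/mol, the gap of a pair by a median of 0.2 kcal/mol, signs left aside; eight of ten gaps stay within 0.5 kcal/mol; the order that is called in the gas phase, in 208 pairs, stands in the conductor-like model of toluene in 197, is turned round in none and is too close to call in 11; this pair is among those counted.

For a further pair of this class, the estimate of the gap in the conductor-like model of toluene is the gap in the gas phase, to within 0.5 kcal/mol in eight cases of ten; the barriers themselves move at least twice as far: 1.6 kcal/mol in the median against 0.2 kcal/mol; how true the continuum model is lies outside these numbers.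

For this pair the gap's move is 0.3 kcal/mol: within the 0.5 kcal/mol that covers eight cases of ten; the pair's order holds: the propyl member has the lower barrier in the gas phase and in the conductor-like model of toluene.

How often such an estimate holds was counted on some computed cases of the class; for further cases it may hold less often.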